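`CC/[N:8]=[C:2](\C)[O:5][C:3](=O)c1ccccc1Cl`

The bonds to account for are N8-C3, which has to form, and O5-C3, which has to break, in the step `CC/[N:8]=[C:2](\C)[O:5][C:3](=O)c1ccccc1Cl>>CC[N:8]([C:2](C)=[O:5])[C:3](=O)c1ccccc1Cl`. As drawn, from left to right, this step is a Mumm rearrangement. Set the two drawings side by side and the change is easy to state. On the left, C3 carries its carbonyl oxygen and the chlorophenyl ring and is tied to O5; O5 sits on C2, and C2 is double-bonded to N8, which holds the ethyl group. On the right, C3 is tied to N8 and still has its carbonyl oxygen and its ring, and N8 now carries three carbons: the ethyl carbon, C2 and C3. Two further bonds change on the drawing: C2-O5 rises to a double bond, and C2-N8 drops to a single bond.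

The saddle point between these structures and the minima on both sides were optimised at B3LYP-D3(BJ)/def2-SVP, in gas phase. Every other level here is a single point on those same structures. How high is the barrier for carrying C3 across from O5 to N8, and how much energy does the step release? And if I keep the structures and change only the level, how far does each number move? A barrier I quote for this step is a barrier at some level, so the level stays attached to each number.

What follows is electronic energy at B3LYP-D3(BJ)/def2-SVP in the gas phase, with each barrier counted from the reactant at its lowest located minimum, wherever nothing else is named. The calculation gives a barrier of 16.4 kcal/mol at B3LYP-D3(BJ)/def2-SVP in the gas phase, in electronic energy, above the reactant at its lowest located minimum. For the whole step it has a reaction energy of -20.2 kcal/mol at B3LYP-D3(BJ)/def2-SVP in the gas phase, in electronic energy, between the reactant and the product, each at its lowest located minimum.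

The next level to try is ωB97X-D/def2-SVP. Its name shows the same basis set with another functional. Here the climb comes out as a barrier of 17.4 kcal/mol at ωB97X-D/def2-SVP//B3LYP-D3(BJ)/def2-SVP in the gas phase, in electronic energy, above the reactant at its lowest located minimum. The step ends with a reaction energy of -21.2 kcal/mol at ωB97X-D/def2-SVP//B3LYP-D3(BJ)/def2-SVP in the gas phase, in electronic energy, between the reactant and the product, each at its lowest located minimum. Set against B3LYP-D3(BJ)/def2-SVP, ωB97X-D/def2-SVP//B3LYP-D3(BJ)/def2-SVP moves the barrier, counted from the reactant at its lowest located minimum, by 1.0 kcal/mol: the two values count as about the same; both barriers are in electronic energy in the gas phase.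

Then comes M06-2X/6-31G(d), whose name differs in both parts, functional and basis set. On the same structures the climb is now a barrier of 21.2 kcal/mol at M06-2X/6-31G(d)//B3LYP-D3(BJ)/def2-SVP in the gas phase, in electronic energy, above the reactant at its lowest located minimum. The step itself comes to a reaction energy of -16.8 kcal/mol at M06-2X/6-31G(d)//B3LYP-D3(BJ)/def2-SVP in the gas phase, in electronic energy, between the reactant and the product, each at its lowest located minimum. Set against B3LYP-D3(BJ)/def2-SVP, M06-2X/6-31G(d)//B3LYP-D3(BJ)/def2-SVP raises the barrier, counted from the reactant at its lowest located minimum, by 4.8 kcal/mol; both barriers are in electronic energy in the gas phase.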